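How does the silyl nitrile in `CC(C)C[SiH2:8][CH2:4][C:7]#[N:9]>>CC(C)C[SiH2:8][N:9]=[C:7]=[CH2:4]` reach its product, which bonds change on the way, and how high is the barrier?

Si8 carries two hydrogens and an isobutyl group, and it is bonded to the methylene carbon C4. C4 is bonded to C7, the carbon of the cyano group, and N9 is the nitrogen of that group. On the right of the arrow Si8 sits on N9, and C4, C7 and N9 form a chain of cumulated double bonds with C4 as its methylene end. Si8-N9 forms and Si8-C4 breaks. As drawn, from left to right, this step is a 1,3 shift of silicon from carbon to nitrogen in alpha-silyl nitriles.

The forecaster pictured silicon bridging C4 and N9 at the transition state. It reasoned that silicon would tolerate such bridging far better than carbon. The forecaster thought that the chain C4-C7-N9 would have to bend considerably before nitrogen could reach silicon. It weighed that bending against the ease of bridging to arrive at its barrier. The forecaster judged the product about as stable as the reactant, with the stronger silicon-nitrogen bond offset by the loss of the nitrile triple bond. It reasoned that such a balance would put the transition state near the middle of the path. The forecaster argued that silicon could hold both partial bonds at once. It expected Si8-C4 to break and Si8-N9 to form together in one continuous motion, with no intermediate shoulder or plateau.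

Now the path itself. Here the level is B3LYP-D3(BJ)/def2-SVP in the gas phase, energies are told in electronic energy and a barrier is measured from the minimum at the reactant end of the path, save where something else is named. Bond orders are Wiberg bond orders in the IAO basis.

Si8-N9 and Si8-C4 are the two bonds to watch. 2% into the stretch of the path in which the bonds change, the electronic energy at B3LYP-D3(BJ)/def2-SVP in the gas phase stands at 16.9 kcal/mol above the minimum at the reactant end of the path; Si8-N9 is 2.78 Å long (bond order 0.04), Si8-C4 is 1.96 Å long (0.77).

Where does the transition state lie? The transition state lies at 44% of the stretch of the path in which the bonds change. The blind forecast that the transition state would be central holds: early or late is judged here by the bond orders: on average the two forming and breaking bonds have come 51% of their way at the transition state (early under 40%, late over 60%), which makes it central; the place on the way, in per cent of the stretch, is a second measure. At the transition state, Si8-C4 is further along than Si8-N9.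

Where along the stretch does each of the two bonds at Si8 reach half of its change? Si8-C4 reaches half of its change at 33% of the stretch of the path in which the bonds change; Si8-N9 reaches half of its change at 54% of that stretch. The blind forecast that the two bonds would change together along the path has the numbers leaning against it: they put Si8-C4 ahead of Si8-N9, though not by enough on every measure for a firm call. As for the shape of the path, the forecast that the path would run in one stage holds: along the path the bonds change in one stage.

How high is the climb to the transition state? The calculation finds a barrier that comes to 53.3 kcal/mol in electronic energy above the minimum at the reactant end of the path at ωB97M-V/def2-TZVP//B3LYP-D3(BJ)/def2-SVP in the gas phase. Beside it stands a barrier that comes to 56.1 kcal/mol in electronic energy above the minimum at the reactant end of the path at B3LYP-D3(BJ)/def2-SVP in the gas phase. The blind forecast of 36.0 kcal/mol for the barrier in electronic energy above the minimum at the reactant end of the path at B3LYP-D3(BJ)/def2-SVP in the gas phase came out 20.1 kcal/mol too low.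

Turn once more to Si8-N9 and Si8-C4. 99% into the stretch of the path in which the bonds change, the electronic energy at B3LYP-D3(BJ)/def2-SVP in the gas phase stands at 16.8 kcal/mol above the minimum at the reactant end of the path; Si8-N9 is 1.80 Å long (bond order 0.75), Si8-C4 is 3.35 Å long (0.04). The point at 99% of that stretch is not the path's end: its energy stands 8.3 kcal/mol above the minimum at the product end of the path. The step has a reaction energy that comes to 8.5 kcal/mol in electronic energy between the minima at the two ends of the path at B3LYP-D3(BJ)/def2-SVP in the gas phase. At this level the product lies higher in energy than the forecaster expected in judging it about as stable as the reactant.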